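Let us begin with what stands on the board. One partner is `[CH:5]#[N+:3][CH2-:6]`: a chain of three atoms with N3 in the middle, bearing the formal positive charge. C5 on one side is triply bonded to N3 and carries one hydrogen, and C6 on the other side is a methylene end with the formal negative charge. The other partner is `O=C1OC[CH:8]=[CH:1]1`, a five-membered lactone. Its double bond joins C1 and C8. C1 sits right next to the ester carbonyl carbon, and C8 sits next to the ring methylene, which in turn carries the ring oxygen.

Each end of the chain can reach each end of the double bond, so two pairings are open to us. In path 2, drawn as `[CH:5]#[N+:3][CH2-:6].O=C1OC[CH:8]=[CH:1]1>>O=C1OC[C@H:8]2[CH:5]=[N:3][CH2:6][C@@H:1]12`, C5-C8 forms and C6-C1 forms. In path 1, drawn as `[CH:5]#[N+:3][CH2-:6].O=C1OC[CH:8]=[CH:1]1>>O=C1OC[C@H:8]2[CH2:6][N:3]=[CH:5][C@@H:1]12`, C5-C1 forms and C6-C8 forms. On both paths C1-C8 drops to a single bond and N3-C5 drops from a triple to a double bond. The paths differ in where the imine carbon ends up: in path 2, C5 is bonded to C8, beside the ring methylene; in path 1, C5 is bonded to C1, beside the ester carbonyl carbon.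

What would we say from the structures alone? The forecaster reasoned that the lactone alkene would be the electron-poor partner and that the highest occupied orbital of the chain would steer the pairing. The forecaster reasoned that conjugation with the ester carbonyl would put the large lobe of the empty alkene orbital on C8. The forecaster thought that the controlling orbital of the chain would have its dominant share on C5. The best overlap should then join C5 to C8 and close C6 onto C1, while path 1 would pair the smaller lobes with the larger ones. The forecaster expected that path 2 would have the lower barrier. The forecaster reasoned that C5 and C6 would be similar in reactivity, and it guessed a figure for the gap.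

The level is ωB97M-V/def2-TZVP//B3LYP-D3(BJ)/def2-SVP in the gas phase, the energies are given in electronic energy and a barrier is counted from the separated molecules, unless something else is named. The blind forecast that path 2 would have the lower barrier holds: the barrier in electronic energy above the separated molecules at ωB97M-V/def2-TZVP//B3LYP-D3(BJ)/def2-SVP in the gas phase on path 2, 2.7 kcal/mol, is lower than that on path 1, 4.9 kcal/mol. On the size of the gap, the blind forecast of 1.5 kcal/mol for the gap by which path 2 would lie below the other, both barriers taken in electronic energy above the separated molecules at ωB97M-V/def2-TZVP//B3LYP-D3(BJ)/def2-SVP in the gas phase, came out 0.7 kcal/mol too small, which counts as a hit.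

Now we walk each path to its saddle point. By bond order is meant the Wiberg bond order in the IAO basis, by charge the IAO charge, at B3LYP-D3(BJ)/def2-SVP. The transition state is early in both paths. On path 2, C5-C8 stands at 29% of its change in bond order at the transition state of path 2, and C6-C1 stands at 20% of its change in bond order. On path 1, C5-C1 stands at 22% of its change in bond order at the transition state of path 1, and C6-C8 stands at 26% of its change in bond order. At the transition state of path 1, C6-C8 and C5-C1 are about equally far along.

Putting the two saddle points on one board, the barrier in electronic energy above the separated molecules at ωB97M-V/def2-TZVP//B3LYP-D3(BJ)/def2-SVP in the gas phase of path 1 lies 2.2 kcal/mol above that of path 2, and path 2 is favoured over path 1, of the paths computed. For comparison, the barrier in electronic energy above the separated molecules at B3LYP-D3(BJ)/def2-SVP in the gas phase on path 2, -0.1 kcal/mol, is lower than that on path 1, 2.0 kcal/mol. Turning to the two products, the reaction energy in electronic energy between the separate, relaxed molecules of the two sides at ωB97M-V/def2-TZVP//B3LYP-D3(BJ)/def2-SVP in the gas phase on path 2, -74.0 kcal/mol, and that on path 1, -73.3 kcal/mol, are about the same.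

Then we look at the charges on the four carbons that are making bonds. The alkene carbons on path 2 show a charge of -0.26 e on C1 at the transition state of path 2 and a charge of -0.13 e on C8. Those on path 1 show a charge of -0.22 e on C1 at the transition state of path 1 and a charge of -0.17 e on C8. At the carbon with the hydrogen, the charge on C5 at the transition state of path 2, -0.11 e, is more negative than that at the transition state of path 1, -0.07 e. At the methylene end, the charge on C6 at the transition state of path 2, -0.20 e, is more positive than that at the transition state of path 1, -0.25 e. Does the charge on C6 at the transition state go with the barrier in this pair?

In this pair the lower barrier in electronic energy above the separated molecules at ωB97M-V/def2-TZVP//B3LYP-D3(BJ)/def2-SVP in the gas phase goes with the less negative charge on C6 at the transition state.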